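A: How far does the barrier of one saddle point differ from one level of theory to another?

B: Let us begin with the structures and leave the energies for later. The reaction as drawn is `CC(=O)O/[CH:9]=[CH:2]\[CH:3]=[CH2:5].FC[CH:4]=[O:1]>>CC(=O)O[C@H:9]1[CH:2]=[CH:3][CH2:5][O:1][C@H:4]1CF`. On the left stands a chain of four carbons, C9, C2, C3 and C5, with double bonds at C9-C2 and C3-C5. C9 carries the acetyloxy group through its oxygen, and C5 is a bare methylene end. The partner is an aldehyde: C4 is its carbonyl carbon, double-bonded to O1, and C4 also carries a fluoromethyl group. The step drawn here, read from left to right, is a hetero-Diels-Alder reaction of a diene with a heterodienophile.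

Two bonds form. C9-C4 forms between the carbon bearing the acetyloxy group and the carbonyl carbon, and C5-O1 forms between the methylene end and the oxygen. C2-C3 rises to a double bond, while C9-C2, C3-C5 and C4-O1 each drop to a single bond. The product has a six-membered ring of C9, C2, C3, C5, O1 and C4.

At the saddle point the reacting atoms form a ring of six atoms, and the shape is exo. That saddle point and the minima on both sides were optimised at B3LYP-D3(BJ)/def2-SVP. Every other level here is a single point on those geometries.

Now to your question, in three parts. What happens to the barrier when only the basis set is exchanged? What happens when only the functional is exchanged? And what happens when both are? What follows is electronic energy at B3LYP-D3(BJ)/def2-SVP in the gas phase, with each barrier counted from the separated molecules, wherever nothing else is named.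

Swap the basis set alone, and from B3LYP-D3(BJ)/def2-SVP to B3LYP-D3(BJ)/def2-TZVP//B3LYP-D3(BJ)/def2-SVP the barrier, counted from the separated molecules, rises by 5.6 kcal/mol; both barriers are in electronic energy in the gas phase. Swap the functional alone, and from B3LYP-D3(BJ)/def2-SVP to ωB97X-D/def2-SVP//B3LYP-D3(BJ)/def2-SVP the barrier, counted from the separated molecules, rises by 4.4 kcal/mol; both barriers are in electronic energy in the gas phase. Swap both, and from B3LYP-D3(BJ)/def2-SVP to ωB97X-D/def2-TZVP//B3LYP-D3(BJ)/def2-SVP the barrier, counted from the separated molecules, rises by 9.6 kcal/mol; both barriers are in electronic energy in the gas phase.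

Those are the shifts, so here are the barriers themselves, in the same order of levels. On the geometries optimised at B3LYP-D3(BJ)/def2-SVP, the saddle point's and those of the minima on both sides, the barrier in electronic energy above the separated molecules in the gas phase comes to 23.4 kcal/mol at B3LYP-D3(BJ)/def2-SVP, 29.0 kcal/mol at B3LYP-D3(BJ)/def2-TZVP, 27.8 kcal/mol at ωB97X-D/def2-SVP and 33.0 kcal/mol at ωB97X-D/def2-TZVP.

Now the reaction energies, level by level, in the same order. The step carries a -27.9 kcal/mol reaction energy between the separate, relaxed molecules of the two sides, in electronic energy at B3LYP-D3(BJ)/def2-SVP in the gas phase. Then comes a -20.8 kcal/mol reaction energy between the separate, relaxed molecules of the two sides, in electronic energy at B3LYP-D3(BJ)/def2-TZVP//B3LYP-D3(BJ)/def2-SVP in the gas phase. Next stands a -33.2 kcal/mol reaction energy between the separate, relaxed molecules of the two sides, in electronic energy at ωB97X-D/def2-SVP//B3LYP-D3(BJ)/def2-SVP in the gas phase, and then comes a -26.6 kcal/mol reaction energy between the separate, relaxed molecules of the two sides, in electronic energy at ωB97X-D/def2-TZVP//B3LYP-D3(BJ)/def2-SVP in the gas phase.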